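Let us look at what is drawn, group by group: `Clc1cc[n:4]cc1.C[CH2:1][F:2]>>C[CH2:1][n+:4]1ccc(Cl)cc1.[F-:2]`. On the left of the arrow, N4 is a ring nitrogen, and a chlorine sits on the ring carbon opposite it. C1 is a methylene carbon that carries a methyl group and F2. On the right, C1 is bonded to N4, the ring carries a positive charge at N4, and F2 stands alone as fluoride with a negative charge. So N4-C1 forms and C1-F2 breaks. Two neutral partners go in, and a cation and an anion come out.

As drawn, from left to right, this step is a Menshutkin-type alkylation of an azine at nitrogen by an alkyl halide.

Before any number, here is how a forecaster would read the board. The forecaster reasoned that fluoride would be a very poor leaving group. It reasoned that the strong carbon-fluorine bond would have to be largely broken before nitrogen gained much bonding, and that this would cost a great deal. The forecaster thought that the methyl group next to C1 would hinder the backside approach a little. The chlorine opposite N4 should draw electron density away by induction, and it should leave the lone pair less available. The forecaster concluded that all of this would push the barrier upward. For the other end of the step, the forecaster expected the products to lie above the reactants. It reasoned that forming a small and poorly solvated anion in an aprotic continuum should cost energy, and that the weakly donating ring should do little to offset it.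

To bring numbers to the board, we agree on our terms: what follows is electronic energy at ωB97M-V/def2-TZVP on geometries from B3LYP-D3(BJ)/ma-def2-SVP (with p functions on hydrogen) in a conductor-like polarizable continuum model of acetonitrile wherever nothing else is named, with each barrier counted from the separated molecules; the geometries were optimised in that medium too. Our opening figure for the climb is a barrier of 31.8 kcal/mol in electronic energy above the separated molecules at ωB97M-V/def2-TZVP//B3LYP-D3(BJ)/ma-def2-SVP (with p functions on hydrogen) in a conductor-like polarizable continuum model of acetonitrile. The blind forecast of 38.0 kcal/mol for the barrier in electronic energy above the separated molecules at ωB97M-V/def2-TZVP//B3LYP-D3(BJ)/ma-def2-SVP (with p functions on hydrogen) in a conductor-like polarizable continuum model of acetonitrile was 6.2 kcal/mol too high.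

Now we walk up the ladder of energies for this same saddle point. The first rung is a barrier of 31.7 kcal/mol in electronic energy with zero-point energy above the separated molecules at ωB97M-V/def2-TZVP//B3LYP-D3(BJ)/ma-def2-SVP (with p functions on hydrogen) in a conductor-like polarizable continuum model of acetonitrile. The second rung is a barrier of 31.9 kcal/mol in enthalpy above the separated molecules at ωB97M-V/def2-TZVP//B3LYP-D3(BJ)/ma-def2-SVP (with p functions on hydrogen) in a conductor-like polarizable continuum model of acetonitrile. The free energy of activation is the difference in Gibbs free energy between the saddle point and the separated reactants, the quantity that enters the rate constant of transition state theory. The third rung is a barrier of 41.7 kcal/mol in free energy (harmonic, 1 atm) above the separated molecules at ωB97M-V/def2-TZVP//B3LYP-D3(BJ)/ma-def2-SVP (with p functions on hydrogen) in a conductor-like polarizable continuum model of acetonitrile. A new treatment of the low modes brings us to a barrier of 42.9 kcal/mol in free energy (low modes after Grimme, 1 atm) above the separated molecules at ωB97M-V/def2-TZVP//B3LYP-D3(BJ)/ma-def2-SVP (with p functions on hydrogen) in a conductor-like polarizable continuum model of acetonitrile. A new standard state brings us to a barrier of 39.8 kcal/mol in free energy (harmonic, 1 M) above the separated molecules at ωB97M-V/def2-TZVP//B3LYP-D3(BJ)/ma-def2-SVP (with p functions on hydrogen) in a conductor-like polarizable continuum model of acetonitrile. With both treatments in place, we arrive at a barrier of 41.0 kcal/mol in free energy (low modes after Grimme, 1 M) above the separated molecules at ωB97M-V/def2-TZVP//B3LYP-D3(BJ)/ma-def2-SVP (with p functions on hydrogen) in a conductor-like polarizable continuum model of acetonitrile.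

Now we hold the geometries fixed and change the method. The barrier in electronic energy above the separated molecules in a conductor-like polarizable continuum model of acetonitrile, always with the saddle point and the minima on both sides as optimised at B3LYP-D3(BJ)/ma-def2-SVP (with p functions on hydrogen), comes to 24.8 kcal/mol at B3LYP-D3(BJ)/ma-def2-SVP (with p functions on hydrogen), 34.5 kcal/mol at M06-2X/def2-TZVP, 31.0 kcal/mol at PBE0-D3(BJ)/def2-TZVP, 32.2 kcal/mol at ωB97X-D/def2-TZVP and 31.8 kcal/mol at ωB97M-V/def2-TZVP.

Last, we change the medium, in three cases. First, going from the gas phase to a conductor-like polarizable continuum model of dichloromethane at B3LYP-D3(BJ)/ma-def2-SVP (with p functions on hydrogen), both on the geometries optimised in a conductor-like polarizable continuum model of acetonitrile, in electronic energy, lowers the barrier, counted from the separated molecules, by 12.3 kcal/mol. Second, going from the gas phase to a conductor-like polarizable continuum model of acetonitrile at B3LYP-D3(BJ)/ma-def2-SVP (with p functions on hydrogen), both on the geometries optimised in a conductor-like polarizable continuum model of acetonitrile, in electronic energy, lowers the barrier, counted from the separated molecules, by 13.8 kcal/mol. Third, going from the gas phase to a conductor-like polarizable continuum model of water at B3LYP-D3(BJ)/ma-def2-SVP (with p functions on hydrogen), both on the geometries optimised in a conductor-like polarizable continuum model of acetonitrile, in electronic energy, lowers the barrier, counted from the separated molecules, by 14.1 kcal/mol.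

What remains is where the step leads. The path ends with a reaction energy of 12.4 kcal/mol in electronic energy between the minima at the two ends of the path at ωB97M-V/def2-TZVP//B3LYP-D3(BJ)/ma-def2-SVP (with p functions on hydrogen) in a conductor-like polarizable continuum model of acetonitrile. The same two minima show a reaction energy of 1.0 kcal/mol in electronic energy between the minima at the two ends of the path at B3LYP-D3(BJ)/ma-def2-SVP (with p functions on hydrogen) in a conductor-like polarizable continuum model of acetonitrile. We also write down a reaction energy of 14.8 kcal/mol in electronic energy between the separate, relaxed molecules of the two sides at ωB97M-V/def2-TZVP//B3LYP-D3(BJ)/ma-def2-SVP (with p functions on hydrogen) in a conductor-like polarizable continuum model of acetonitrile. The blind forecast of 12.0 kcal/mol for the reaction energy in electronic energy between the separate, relaxed molecules of the two sides at ωB97M-V/def2-TZVP//B3LYP-D3(BJ)/ma-def2-SVP (with p functions on hydrogen) in a conductor-like polarizable continuum model of acetonitrile was 2.8 kcal/mol too low. The def2-TZVP basis has no diffuse functions, and so puts the fluoride ion too high in energy. B3LYP-D3(BJ)/ma-def2-SVP has them, and is the better guide here: it gives this step an electronic reaction energy of +1.0 kcal/mol between the two ends of the path.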